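`[CoH:5]<-1(<-[P:4](c2ccccc2)(c2ccccc2)c2ccccc2)(<-[C-:6]#[O+])(<-[CH:3]([C@](CBr)(CC[C@H](C(Cl)(C)C)Br)Cl)=[CH2:1]1)<-[C-]#[O+]`

On the metal, Co5, sit the hydride H5 and the alkene C1-C3, held side-on, and C3 carries a quaternary carbon with a chlorine and a bromomethyl arm. Here is the step: `[CoH:5]<-1(<-[P:4](c2ccccc2)(c2ccccc2)c2ccccc2)(<-[C-:6]#[O+])(<-[CH:3]([C@](CBr)(CC[C@H](C(Cl)(C)C)Br)Cl)=[CH2:1]1)<-[C-]#[O+]>>[Co:5](<-[C-]#[O+])(<-[P:4](c1ccccc1)(c1ccccc1)c1ccccc1)([CH2:1][CH2:3][C@](CBr)(CC[C@H](C(C)(Cl)C)Br)Cl)<-[C-:6]#[O+]`

Arrows mark atoms through which ligands lend electrons to the metal, and arrows from neighbouring carbons stand together for one side-on hold. At the start Co5 carries triphenylphosphine and two carbon monoxide ligands. The step is a hydride shift from cobalt to the inner carbon of a bound alkene. C3-H5 forms while Co5-H5 and Co5-C3 turn into an agostic contact. The neural network potential OrbMol v2 provided energies and coordinates; OrbMol v2 approximates ωB97M-V/def2-TZVPD, and a small network taught at this level on like steps corrected energies and geometries alike. The third arm of the quaternary carbon ends in a tail bearing a bromine and a chlorine, and C1 is a plain methylene.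

The forecaster had the drawing, the kind of step, the method and a note on the starting form, but no number. The forecaster reasoned that a hydride shift on an electron-rich first-row metal starts from an easy baseline, as the spherical orbital of hydrogen can bond toward both partners at once, and it judged that an incipient agostic contact helps the saddle as well. It then argued that the alkene must first turn into the plane of the Co5-H5 bond, and that the whole cost of that turn counts against the unaligned start. It expected the bulky phosphine to crowd the turning alkene, and the heavy quaternary group on C3 to swing toward the ligands on cobalt as H5 arrived. It granted a little help from the halogens, which it judged make C3 slightly more receptive to hydride, and it reasoned that the carbonyls leave the alkene only moderately held, keeping rotation cheap. Weighing all this, the forecaster settled on a barrier somewhat above its intrinsic estimate. It pictured a fairly early to middle saddle, as it judged the step about level or mildly downhill, with Co5-H5 only a little stretched and C3-H5 still far from a finished bond.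

Now the calculation. All three points were calculated with paired spins, as a singlet. Gas-phase electronic energy is meant, measured from the starting minimum. The calculation gives a 7.9 kcal/mol barrier. One initial conformer stands behind the barrier. On the barrier the forecaster said 13.0 kcal/mol, which is 5.1 kcal/mol too high. The end lies at -0.2 kcal/mol against the start, which counts as level. The electronic energies hold no zero-point energy, while a hydrogen moves in this step.

On to the geometry. At the start the alkene lies across the line from Co5 to H5, and at the transition state it is still partly turned. At the transition state C3-H5 is 1.62 Å, in the second minimum 1.17 Å; the guess for C3-H5 at the saddle point, 1.70 Å, came out 0.08 Å too long. At the saddle point Co5-H5 reads 1.49 Å; it is 1.46 Å in the first minimum and 1.75 Å in the second minimum; the forecast of 1.53 Å for Co5-H5 at the saddle turned out 0.04 Å too long. At the saddle point the angle Co5-H5-C3 comes to 84°. In the first minimum Co5-C3 is 2.04 Å, at the saddle point 2.08 Å, in the second minimum 2.20 Å. The drawing leaves it out, but at the end H5 and C3 are still held by Co5, an agostic contact. The alkene carbons come next. C3-C1 moves from 1.40 Å in the first minimum to 1.41 Å at the saddle and to 1.49 Å in the second minimum. At the saddle point Co5-C1 is 2.04 Å, in the second minimum 1.96 Å. Last, the other ligands. Co5-P4 runs from 2.17 Å through 2.23 Å at the saddle point to 2.24 Å. At the transition state Co5-C6 is 1.77 Å; it is 1.82 Å in the first minimum and 1.75 Å in the second minimum. At the start P4 stands beside H5 on Co5, and at the end it still stands beside H5. Forms with the ligands rearranged were not computed. No other reactive group of the molecule was tested. The other steps of the cycle were not calculated. The calculation did not choose which carbon ends on cobalt; the drawing set it.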